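Notes to self on this step: `C([CH:6]=[CH2:2])N(C(=O)c1ccc(c(c1)OCCO)OC)c1[c:3]cc(s1)Cc1cc(C(F)(F)F)ccc1>>c1(c(OC)ccc(c1)C(=O)N1c2sc(Cc3cccc(C(F)(F)F)c3)c[c:3]2[C@H:6]([CH2:2])C1)OCCO`. On the left, C3 is the thiophene ring carbon that bears the radical, and one of its ring neighbours carries the amide nitrogen. That nitrogen holds the benzoyl carbonyl and an allyl group, whose methylene links it to C6. C6 is double bonded to the terminal C2. One bond forms, C6-C3, and C2-C6 turns into a single bond, which leaves the radical on C2 in the drawn product.

The change drawn is a closure of a five-membered ring by an aryl radical on an allyl group.

The forecaster reasoned that a reactive localized radical should make this step strongly exergonic. A strong carbon-carbon bond would form at the cost of a pi bond. That should mean an early transition state with a long forming bond and a low intrinsic barrier. Several features should raise the barrier. The forecaster argued that the wider exterior angles of the thiophene ring would make C6 reach across a larger gap. The amide nitrogen should constrain its substituents, and the allyl arm would have to lie on the correct side. Freezing rotation in the tether should add an entropic cost to the free energy barrier. The forecaster also expected the ring tether to pull the atoms together, which should leave the forming bond slightly shorter than in an unconstrained addition.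

Both geometries and energies stem from the neural network potential OrbMol v2. For these notes, gas-phase free energy (298 K and 1 atm, Grimme's treatment of low modes) is meant, counted from the starting minimum.

The optimised transition state has C6-C3 of length 2.25 Å in the transition state and C2-C6 at 1.35 Å at the saddle point. The forecast of 2.27 Å for C6-C3 was 0.02 Å too long. The two flanking structures have a C2-C6 distance of 1.32 Å at the reactant end, C2-C6 at 1.48 Å in the path's last minimum and C6-C3 at 1.52 Å at the product end.

How high is the step? The calculation returns a barrier of 5.4 kcal/mol. The blind guess of 8.0 kcal/mol for the barrier was 2.6 kcal/mol too high. And where does the step end? Computed for the whole step is a reaction energy of -30.1 kcal/mol from one end of the path to the other. The path was followed from one initial conformer. The potential imitates ωB97M-V with def2-TZVPD.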